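Notes to self on `NC[NH:5][O:6][CH2:7]O>>NC[N@@H+:5]([O-:6])[CH2:7]O`. Start with what sits around the reacting atoms in `NC[NH:5][O:6][CH2:7]O`. N5 carries one hydrogen, the aminomethyl group on one side and O6 on the other. O6 bridges N5 and C7. C7 is a methylene carbon that also bears a hydroxyl group. All three atoms are neutral as drawn.

In the product `NC[N@@H+:5]([O-:6])[CH2:7]O` the hydroxymethyl group has moved over by one atom. C7-O6 breaks and C7-N5 forms, while the nitrogen-oxygen link stays in place on both sides of the arrow. N5 ends up with four substituents and a formal positive charge: its hydrogen, the aminomethyl group, O6 and C7. O6 keeps N5 as its only neighbour and takes the formal negative charge. N5 is also drawn as a stereocentre in the product. So the carbon swaps one end of the nitrogen-oxygen bond for the other, and charge separation appears where there was none.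

Bookkeeping on the geometries: the saddle point and the two minima flanking it were optimised at B3LYP-D3(BJ)/def2-SVP in the gas phase; the two remaining levels are single points on those structures. Convention for everything below: unless something else is named, an energy here is an electronic energy at B3LYP-D3(BJ)/def2-SVP in the gas phase, and a barrier is counted from the minimum at the reactant end of the path.

Questions to keep open while reading on. How high is the climb for this shift of C7? How does the number change when the level is swapped? What does the product cost relative to the reactant?

Shifts come before the absolute values. Staying with the same basis set, going from B3LYP-D3(BJ)/def2-SVP to B3LYP/def2-SVP//B3LYP-D3(BJ)/def2-SVP, in electronic energy in the gas phase, moves the barrier, counted from the minimum at the reactant end of the path, by 0.5 kcal/mol, which counts as about the same. With the other level, going from B3LYP-D3(BJ)/def2-SVP to M06-2X/def2-TZVP//B3LYP-D3(BJ)/def2-SVP, in electronic energy in the gas phase, raises the barrier, counted from the minimum at the reactant end of the path, by 2.1 kcal/mol.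

Now the barriers themselves, same order of levels: on the geometries optimised at B3LYP-D3(BJ)/def2-SVP, the saddle point's and those of the minima on both sides, the barrier in electronic energy above the minimum at the reactant end of the path in the gas phase comes to 71.6 kcal/mol at B3LYP-D3(BJ)/def2-SVP, 72.2 kcal/mol at B3LYP/def2-SVP and 73.8 kcal/mol at M06-2X/def2-TZVP.

Reaction energies get their own paragraph. The geometry's own level yields a reaction energy of 19.1 kcal/mol in electronic energy between the minima at the two ends of the path at B3LYP-D3(BJ)/def2-SVP in the gas phase. The first single point comes out as a reaction energy of 20.3 kcal/mol in electronic energy between the minima at the two ends of the path at B3LYP/def2-SVP//B3LYP-D3(BJ)/def2-SVP in the gas phase. The second single point has a reaction energy of 16.7 kcal/mol in electronic energy between the minima at the two ends of the path at M06-2X/def2-TZVP//B3LYP-D3(BJ)/def2-SVP in the gas phase.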